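Look first at the groups around each axis. In compound P, `O=c1n(C)c(n(c([c:2]1[NH:1][C:6]([C@]1(C)CCc2c([O:4]1)c(c(C)c(c2C)O)C)=[O:3])N)-c1ccccc1)=O`, C6 carries O3 and a ring carbon that also holds a methyl group and the ring oxygen O4, while N1 holds H1 and C2. That C2 belongs to a six-membered ring with two ring nitrogens and two carbonyl groups, and its neighbours are a carbonyl carbon and a carbon bearing an amino group. In compound Q, `C1N(S(c2cc[c:11](s2)[C:9]([NH:7][c:8]2nc(cs2)-c2c(ccc(C)c2)C)=[O:10])(=O)=O)CCCC1`, C9 carries O10 and C11, a member of a thiophene ring with a piperidine sulfonyl group on its far side, while N7 holds H7 and C8, a member of a five-membered thiazole ring.

The step, each time, is a turn around the bond from carbon to nitrogen of an N-aryl amide.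

What is alike at the moving part? Each axis joins a carbonyl carbon to a nitrogen that holds one hydrogen and one ring carbon. What differs? C6 bears a saturated ring carbon with O4 two bonds away, and C9 bears an aromatic ring carbon; C2 sits between two carbons, and C8 sits between a ring nitrogen and a ring sulfur.

Behind the energies and structures stands OrbMol v2, which is a neural network potential.

Take compound P first, with its oxygen ring fused to a benzene ring that holds three methyl groups and a hydroxyl group. Which groups trade places? At the start C2 of compound P stands on the side of O3, and at the end H1 does. What does the axis do on the way? At the saddle point C6-N1 of compound P comes to 1.45 Å; it is 1.36 Å at the start and 1.38 Å at the end. What becomes of the contact with the ring oxygen? At the start the contact H1···O4 of compound P is 2.3 Å, at the saddle point 3.2 Å, at the end 3.9 Å. Does the axis turn alone? A turn about N1-C2 of compound P comes with the motion. What does the whole passage cost?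

Gas-phase electronic energy is meant, measured from the first minimum.

You climb to a saddle point 26.3 kcal/mol above the start for compound P.

A single starting conformer stands behind each barrier.

The end of compound P lies at 0.5 kcal/mol against the start, which counts as level.

OrbMol v2 mimics ωB97M-V with def2-TZVPD.

Now go to compound Q, whose thiazole ring also holds a dimethylphenyl group. Which groups trade places here? The side of O10 of compound Q is held by C8 at the start and by H7 at the end. At the saddle point C9-N7 of compound Q comes to 1.45 Å; it is 1.37 Å at the start and 1.38 Å at the end. Which other bonds take part? C8-N7 of compound Q turns as well on the way, and the group joined through C9-C11 of compound Q turns as well. Here you cross a barrier of 14.8 kcal/mol for compound Q. The end of compound Q lies 2.8 kcal/mol above the start. How do the two compare?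

Compound Q passes over a barrier 11.5 kcal/mol lower than that of compound P.

Before you credit that gap to the axis alone, look back at the two drawings, from the fused rings of the one to the sulfonyl group of the other.

The molecules differ in more than the groups beside the axis.

One last word concerns the search behind these figures.

A single saddle point was computed for each molecule, and more may exist.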